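The rearrangement `C=[C:8]1C[C@@H:4]1/[CH:9]=[CH:6]\C>>C=[C:8]1C[CH:4]=[CH:9][C@H:6]1C` turns a three-membered ring that bears an exocyclic methylene group and a propenyl side chain into a five-membered ring. How high is the barrier, and how long are the breaking and the forming carbon-carbon bonds at the transition state? On the convention of the answer: the level is B3LYP-D3/TZVP in the gas phase and the energies are given in electronic energy, unless something else is named; a barrier is counted from the reactant as the data set optimised it on its own. Bond orders and charges are ours, at B3LYP-D3(BJ)/def2-SVP on the geometries of the RGD1 data set; the energies are that set's own, at B3LYP-D3/TZVP; the set assigned the saddle point to this reaction with a trained classifier, and it reports no path followed from it at a DFT level. The data set lists this step in the opposite direction: the side told here as the reactant is the one that it lists as the product, and the barrier told here is counted from the data set's own energies of the saddle point and of that side.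

The solution begins with the drawn structures. In the reactant `C=[C:8]1C[C@@H:4]1/[CH:9]=[CH:6]\C`, C8 is the ring carbon that carries the exocyclic methylene group, and it is bonded to C4 within the three-membered ring. C4 carries the side chain: it is singly bonded to C9, and C9 is doubly bonded to C6, which holds a methyl group. In the product `C=[C:8]1C[CH:4]=[CH:9][C@H:6]1C`, C8 and C4 are not bonded to each other; C8 is bonded to C6 in their place. Two bonds are therefore exchanged: C8-C4 breaks and C6-C8 forms. The double bond is relocated as well: C6-C9 drops to a single bond, and C9-C4 rises to a double bond. The exocyclic methylene group and the ring methylene between C8 and C4 are drawn alike on both sides. Formally, C8 is transferred from one terminus of a three-carbon unit, C4, C9 and C6, to the other, and the product ring has five members.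

What kind of transition state does this imply? The reacting atoms C8, C4, C9 and C6 form a ring of four atoms. The open questions are how long the two exchanged bonds are at the saddle point, how far each has changed, what has become of the three-carbon unit, and what all this costs.

On geometry, the calculation gives lengths of 1.68 Å for C8-C4 and 1.99 Å for C6-C8 at the transition state. For the electronic description a definition is needed: by bond order is meant the Wiberg bond order in the IAO basis, by charge the IAO charge, at B3LYP-D3(BJ)/def2-SVP on the data set's geometries. The calculation then gives a C8-C4 bond order of 0.70 at the transition state and a C6-C8 bond order of 0.51. Which of the two exchanged bonds has come further? In shares of the whole change, C8-C4 has made 29% of its change in bond order, and C6-C8 has made 50% of its change in bond order. These shares describe the one geometry at the saddle point and nothing beyond it. Where does the saddle point lie between the two sides? On average, the two forming and breaking bonds have made 40% of their change in bond order on average, and the saddle point is early.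

What of the three-carbon unit across which C8 is handed? The calculation finds a C6-C9 bond order of 1.37 at the transition state and a C9-C4 bond order of 1.35. Is charge built up on the atoms involved? The calculation gives C8 with a charge of 0.02 e, C6 with a charge of -0.11 e and C4 with a charge of -0.11 e.

How high is the barrier? The calculation gives a barrier in electronic energy at B3LYP-D3/TZVP in the gas phase (above the reactant as the data set optimised it on its own) that comes to 67.7 kcal/mol. How do the two sides compare in energy? The calculation gives a -30.8 kcal/mol reaction energy in electronic energy at B3LYP-D3/TZVP in the gas phase (between the molecules of the two sides, each as the data set optimised it on its own). For the way back it gives a reverse barrier of 98.5 kcal/mol in electronic energy at B3LYP-D3/TZVP in the gas phase (above the product as the data set optimised it on its own).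

In short: a barrier of 67.7 kcal/mol in electronic energy at B3LYP-D3/TZVP in the gas phase (above the reactant as the data set optimised it on its own); C8-C4 at 1.68 Å and C6-C8 at 1.99 Å at the transition state.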